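In the alkyne `[CH:9]#[C:6]C(C)(C)Br`, C6 carries a carbon bearing bromine and two methyl groups and C9 carries one hydrogen; in dimethylborane `C[BH:7]C`, B7 carries two methyl groups and the hydrogen H7. The step as drawn is `CC(C)(Br)[C:6]#[CH:9].C[BH:7]C>>CC(C)(Br)/[CH:6]=[CH:9]/[B:7](C)C`. The step drawn here, read from left to right, is a hydroboration of an alkyne by a free monomeric borane, boron and hydrogen adding to one side over four centres. The one molecule on the product side is the alkenylborane `C[B:7](C)/[CH:9]=[CH:6]/C(C)(C)Br`. Two bonds are new on that side: the carbon-boron bond C9-B7, which places boron on the terminal carbon, and the carbon-hydrogen bond C6-H7, which places the hydrogen on the carbon attached to the bromine-bearing centre. One bond is gone, B7-H7, and the two atoms it joined in the borane stand on neighbouring carbons in the product. C9-C6, drawn triple in the alkyne, is drawn double in the product. Across that double bond, B7 and the bromine-bearing carbon stand trans as drawn, which places B7 and H7 cis. For both reaction energies the reactant side's energy is taken off the product side's: a difference between the separate, relaxed molecules of the two sides; energies, geometries and harmonic frequencies alike come from B3LYP-D3(BJ)/def2-SVP, gas phase; the class is one in which two molecules become one. For this step the calculation gives a reaction energy of -56.8 kcal/mol in electronic energy and of -52.2 kcal/mol with zero-point energy: its correction is +4.6 kcal/mol. The correction is a change in zero-point energy, the energy that every vibration keeps even at absolute zero: where two molecules join, part of their translation and rotation turns into new vibrations, which add to the product side's zero-point energy. Class aside, over 22,029 computed steps in which two molecules become one, none larger than 28 non-hydrogen atoms, around a median of +4.5 kcal/mol, four in five of the corrections lie from +3.4 kcal/mol to +5.6 kcal/mol; for a step whose class is not counted, that gives: electronic reaction energy plus 4.5 kcal/mol, margin 1.1 kcal/mol. That margin comes from the classes counted, most of them cycloadditions, and holds less often outside them. Within the class, over 104 counted steps, the correction has its median at +4.4 kcal/mol; +3.8 kcal/mol to +4.6 kcal/mol holds four of five; this step lies at the upper end of that range. For a further step of the class: add 4.4 kcal/mol to its electronic reaction energy to obtain the one with zero-point energy; margin 0.6 kcal/mol (how far that range reaches from its median); the two margins come from how far the corrections scatter; the error of the level itself is in neither. The coarser rule, worked on this step, gives -52.3 kcal/mol where the calculation has -52.2 kcal/mol: 0.1 kcal/mol apart, inside the coarser rule's margin of 1.1 kcal/mol. By the class's median, -56.8 kcal/mol plus 4.4 kcal/mol, the estimate for this step is -52.4 kcal/mol: a gap of 0.2 kcal/mol to the computed -52.2 kcal/mol, inside the class's margin of 0.6 kcal/mol; the nearer estimate is the coarser one.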